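`[CH:3]#[N+:8][CH2-:2].CC(C)(C)[C:5]#[CH:4]>>CC(C)(C)[C:5]1=[CH:4][CH2:2][N:8]=[CH:3]1`

`[CH:3]#[N+:8][CH2-:2].O=[N+]([O-])c1ccc([C:5]#[CH:4])cc1>>O=[N+]([O-])c1ccc([C:5]2=[CH:4][CH2:2][N:8]=[CH:3]2)cc1`

The two reactions drawn here belong to one class: read from left to right, each is a 1,3-dipolar cycloaddition of a nitrile ylide to an alkyne.

What stays the same in both: the nitrile ylide, a three-atom chain running C3, N8, C2. C3 is a terminal carbon with one hydrogen, joined to the nitrogen N8 by a triple bond; N8 carries a formal plus charge and has a single bond to C2, a methylene carbon with a formal minus charge. The partner each time is a terminal alkyne: C4 carries one hydrogen, C5 carries the substituent. Two bonds form, identically in the tert-butyl member and the 4-nitrophenyl member: C3-C5 and C2-C4. Nothing breaks as drawn. C5-C4, a triple bond in the alkyne, stands as a double bond in the product. The one thing changed is the group on C5, an atom that gains a bond: in the tert-butyl member a tert-butyl group, attached through its quaternary carbon; in the 4-nitrophenyl member a phenyl ring, attached through a ring carbon, with the nitro group para to C5. Each product is a neutral five-membered ring holding one nitrogen. In that ring, C3 has a double bond to N8, and C2 is the methylene between N8 and C4.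

Both kinds of energy rest on the geometries computed at B3LYP-D3(BJ)/def2-SVP, and the harmonic frequencies are computed there too; gaps of 1.0 kcal/mol or less are left uncalled; a barrier means, for both members, the height above the separated molecules; the barriers are given at B3LYP-D3(BJ)/def2-SVP, in the gas phase, all of them; for the free energies every molecule counts as an ideal gas at 1 atm and 298.15 K; at the saddle point the two molecules move as one: of two molecules' translation and rotation only one molecule's is left, and the free energy counts that loss where the electronic energy does not.

In electronic energy, the tert-butyl member has a barrier of 7.2 kcal/mol and the 4-nitrophenyl member one of 4.7 kcal/mol; between the two lies a gap of 2.5 kcal/mol, the 4-nitrophenyl member being the lower.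

The tert-butyl member comes to a barrier of 19.3 kcal/mol in free energy, the 4-nitrophenyl member to one of 16.2 kcal/mol: the 4-nitrophenyl member has the lower barrier, by 3.1 kcal/mol.

The change from electronic energy to free energy moves the tert-butyl member's barrier by +12.1 kcal/mol and the 4-nitrophenyl member's by +11.5 kcal/mol: the gap (the 4-nitrophenyl member's barrier less the tert-butyl member's) goes from -2.5 kcal/mol to -3.1 kcal/mol and so moves by 0.6 kcal/mol.

With 164 pairs of 191 reactions of this class counted, a gap moves by 0.5 kcal/mol in the median where a barrier moves by 12.4 kcal/mol (sizes alone), and by 1.1 kcal/mol or less in eight pairs of ten; the order that is called in electronic energy, in 113 pairs, stands in free energy in 100, is turned round in 1 and is too close to call in 12; this pair is one of those counted.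

Should a further pair of this class come up, what the gap is in electronic energy serves as the estimate in free energy, and eight of ten stay within 1.1 kcal/mol of that; against a gap's 0.5 kcal/mol, a barrier's own median move is 12.4 kcal/mol: twice as much or more; the 1.1 kcal/mol comes from the spread of the gaps' moves and says nothing of the error of the harmonic treatment.

Worked on this pair: a move of 0.6 kcal/mol, within the allowance of 1.1 kcal/mol; the pair's order holds: the 4-nitrophenyl member has the lower barrier in electronic energy and in free energy.

How often such an estimate holds was counted on some computed cases of the class; for further cases it may hold less often.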